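The bonds to be made and broken in `C[C:4]#[N+:8][N-:6][C:2](c1ccccc1)=[CH2:3]>>C[C:4]1=[N:8][N:6]=[C:2](c2ccccc2)[CH2:3]1` are those of a ring closure: C4-C3 forms between the two ends of an open chain, and no pair of atoms comes apart. The reactant is that chain, neutral overall, with a formal positive charge on N8 and a formal negative charge on N6. At one end stands C4, which carries a methyl group and is joined to N8 by a triple bond. N8 is singly bonded to N6, and N6 is singly bonded to C2. C2 bears a phenyl group and is joined by a double bond to C3, a methylene end with two hydrogens. As the chain closes, C2-C3 drops to a single bond, N6-C2 rises to a double bond, and C4-N8 drops to a double bond. The product is a five-membered ring that carries no formal charges. C3 now stands as a saturated ring carbon between C4 and C2, and each of those two carbons holds a double bond to nitrogen. 36 reactions that we have computed ourselves make up a card (the numbers of one class's reactions, counted together) of this reaction's class: each is, as drawn, a 1,5-electrocyclisation of an N-vinyl nitrile imine; all of them start from an N-vinyl nitrile imine with methyl on the nitrile carbon and a group on the vinyl carbon that bears nitrogen. Electronic energies throughout, at ωB97M-V/def2-TZVP//B3LYP-D3(BJ)/def2-SVP in the gas phase; barriers are measured from the minimum at the reactant end of the path. From 12.4 kcal/mol to 15.4 kcal/mol run the middle eight tenths of the card's barriers; the median of all is 14.4 kcal/mol. For a member left out, the estimate by the others' median lies 0.9 kcal/mol from its calculated barrier on the mean; it comes within two kcal/mol for 86% of the members. Made without this reaction, the estimate is 14.4 kcal/mol. This reaction's own calculation finds a barrier of 13.8 kcal/mol. This barrier lies inside the span in which eight of ten of the card's barriers lie. The estimate stands 0.6 kcal/mol too high, which is smaller than the 0.9 kcal/mol that the card errs by on the mean. At the saddle point, in eight of ten of the card's reactions C4-C3 measures between 2.40 Å and 2.48 Å; the card's estimate is 2.41 Å, the calculated length 2.42 Å.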